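Which bonds change in the step `CC[C:8]1=[C:9](OC)[CH2:4][C:7](=O)[O:2][CH2:5]1>>CC[C:8]([C:9](OC)=[CH2:4])=[CH2:5].O=[C:7]=[O:2]`, and how does its barrier stand at two levels of calculation and among the steps of its class?

An ethyl group sits on C8 and a methoxy group on C9, the two ends of the carbon-carbon double bond in the ring of `CC[C:8]1=[C:9](OC)[CH2:4][C:7](=O)[O:2][CH2:5]1`. The reactant is a single ring of six atoms, five carbons and one oxygen. C4, a methylene group, joins C9 to C7, the carbonyl carbon of the ester group. C5, a second methylene group, joins C8 to O2, the ring oxygen of that ester group. C7 also carries the carbonyl oxygen, which stands outside the ring and has no label. Each of C4 and C5 holds two hydrogens.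

As drawn, from left to right, this step is a retro-hetero-Diels-Alder loss of carbon dioxide from a 3,6-dihydro-2-pyranone to a diene.

Two ring bonds break: C4-C7 and C5-O2. These two breaks cut the ring at two places, and it comes apart into two molecules. No new bond forms between atoms that were unbonded in the reactant, and no ring remains in either product. C7 stays bonded to O2 and to the carbonyl oxygen, and O2-C7 rises to a double bond, so C7 now bears two double-bonded oxygens in `O=C=O`. In the other fragment, C4-C9 rises to a double bond, C8-C5 rises to a double bond, and C9-C8 drops to a single bond. The diene `[CH2:5]=[C:8](CC)[C:9](=[CH2:4])OC` thus ends in the methylene carbons C4 and C5, while C9 keeps the methoxy group and C8 keeps the ethyl group.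

The geometries come from B3LYP-D3(BJ)/def2-SVP; the barriers, electronic energies in the gas phase, count from the reactant at its lowest located minimum.

The barrier of this step: 30.6 kcal/mol at B3LYP/def2-SVP; 28.7 kcal/mol at B3LYP-D3(BJ)/def2-SVP; the move, -1.9 kcal/mol.

Of its class 476 steps are computed alike: for them that move has a median of -1.0 kcal/mol, and eight of ten lie between -1.7 kcal/mol and -0.1 kcal/mol: this step lies under the lower end of that span.

A next step of this class computed alike: its barrier at B3LYP/def2-SVP plus the class's median, give or take 0.9 kcal/mol, is what to expect at B3LYP-D3(BJ)/def2-SVP: it held in eight of ten or more of these steps.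

Tried on this step: 29.6 kcal/mol expected, 28.7 kcal/mol found at B3LYP-D3(BJ)/def2-SVP: off by 0.9 kcal/mol, inside the allowance.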